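`COC(=O)OC[C@@:6]1([Cl:9])[N:5]=[N:3]1>>COC(=O)OC[C:6][Cl:9].[N:5]#[N:3]`

`CCC(=O)C[C@@:6]1([Cl:9])[N:5]=[N:3]1>>CCC(=O)C[C:6][Cl:9].[N:5]#[N:3]`

Read from left to right, both reactions drawn here are of one class: each is a loss of dinitrogen from a diazirine to a carbene.

Same core in both: a three-membered ring of C6, N5 and N3, with N5 and N3 joined by a double bond, and C6 carrying Cl9 plus a methylene carbon outside the ring. The bond changes are the same too: C6-N5 breaks and C6-N3 breaks, which opens the ring at both of its carbon-nitrogen bonds, and no bond forms between atoms that were apart. N5 and N3 stay joined, double in the ring and triple in the product. The one group that differs hangs on the methylene. In the methoxycarbonyloxy member it is a methoxycarbonyloxy group, attached through its single-bonded oxygen, with a methoxy group beyond the carbonyl. In the propanoyl member it is a propanoyl group, attached through its carbonyl carbon, with an ethyl group beyond it. Its position is the same in both: the group is on the methylene, the methylene is on C6, so the changed group sits one atom away from the reacting atoms, on no atom that gains or loses a bond. Products in each reaction: dinitrogen from N5 and N3, and a carbene at C6, which keeps Cl9 and the methylene with its group.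

Two barriers that lie 1.0 kcal/mol or less apart count as too close to call; the zero of both barriers is the reactant at its lowest located minimum; every barrier below is an electronic energy in the gas phase; both levels are asked on one set of geometries, optimised at B3LYP-D3(BJ)/def2-SVP.

The methoxycarbonyloxy member comes to a barrier of 32.3 kcal/mol at B3LYP/def2-SVP, the propanoyl member to one of 35.3 kcal/mol; between the two lies a gap of 3.0 kcal/mol, the methoxycarbonyloxy member being the lower.

The methoxycarbonyloxy member's barrier stands at 32.0 kcal/mol and the propanoyl member's at 35.6 kcal/mol at B3LYP-D3(BJ)/def2-SVP; the methoxycarbonyloxy member's is the lower by 3.6 kcal/mol.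

The change from B3LYP/def2-SVP to B3LYP-D3(BJ)/def2-SVP moves the methoxycarbonyloxy member's barrier by -0.3 kcal/mol and the propanoyl member's by +0.3 kcal/mol; taken as the propanoyl member's barrier less the methoxycarbonyloxy member's, the gap is +3.0 kcal/mol at B3LYP/def2-SVP and +3.6 kcal/mol at B3LYP-D3(BJ)/def2-SVP, a move of 0.6 kcal/mol.

For the 102 pairs counted in this class, which 78 reactions make up, barriers move by 0.5 kcal/mol in the median, gaps by 0.4 kcal/mol, each taken without its sign; in eight of ten pairs the gap moves by 0.7 kcal/mol at most; of the 61 pairs whose gap is called at B3LYP/def2-SVP, the order is kept at B3LYP-D3(BJ)/def2-SVP by 55, turned round by none and too close to call for 6; this pair is among those counted.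

Should a further pair of this class come up, take the gap at B3LYP/def2-SVP as the estimate of the gap at B3LYP-D3(BJ)/def2-SVP, usually to within 0.7 kcal/mol; the barriers themselves move somewhat further: 0.5 kcal/mol in the median against 0.4 kcal/mol, less than twice as far; how true either level is lies outside these numbers.

This pair's own move of the gap, 0.6 kcal/mol, lies within the 0.7 kcal/mol of eight in ten; and the order stands: the lower barrier is the methoxycarbonyloxy member's at B3LYP/def2-SVP and at B3LYP-D3(BJ)/def2-SVP.

How often such an estimate holds was counted on some computed cases of the class; for further cases it may hold less often.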